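The forecaster could see the drawn structures, the list of bonds that change, and nothing numerical: no energy, no length, no bond order. The starting material is `C[C:4](=O)[CH2:8][C@H:5](N)[C:7](N)=O`. It carries a methyl ketone at C4, a methylene at C8, an amino group on C5 and a primary amide at C7. The products are `N[CH:5]=[CH2:8]` and `C[C:4](=O)[C:7](N)=O`. To get there, C5-C7 breaks, C8-C4 breaks, and C7-C4 forms, so the amide carbon moves over from C5 to the ketone carbon while the two-carbon piece between them leaves. The reacting atoms C4, C8, C5 and C7 close a ring of four atoms at the transition state.

From that picture the forecaster reasoned that a four-centre shift of a carbon group should be an unfavourable way to move bonds, and it expected a high barrier for that reason. It thought the substituents would soften this somewhat. The amino nitrogen was expected to support positive character growing on C5 as the amide carbon pulls away. The ketone carbon was pictured by the forecaster as the place that would receive the migrating C7, and the amide carbonyl was thought to be able to take up some negative charge. The forecaster judged that the products would not be strongly stabilised against the starting material, so it expected the softening to stay limited.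

For the geometry, the forecaster expected both breaking bonds to be clearly stretched yet still some way from severed. It guessed that C8-C4 would be the slightly more stretched of the two, since it reasoned that the acetyl carbon would have to let go while still only partly bonded to C7. With all the bond changes expected to be roughly midway, the forecaster concluded that the transition state should sit in the middle of the path.

Now to what the calculation gives, starting with the geometry. The link between the amino carbon and the amide carbon starts with C5-C7 at 1.55 Å at the reactant end of the path, and the optimised saddle point has C5-C7 at 2.35 Å at the transition state. The forecast of 2.15 Å for C5-C7 came out 0.20 Å too short. The other breaking bond is the one from the methylene to the ketone carbon. It begins with C8-C4 at 1.52 Å at the reactant end of the path, and the saddle point shows C8-C4 at 1.58 Å at the transition state. On this distance, the forecast of 2.20 Å for C8-C4 came out 0.62 Å too long. The new bond appears in the same structure as C7-C4 at 1.94 Å, against C7-C4 at 1.55 Å at the product end of the path.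

How far has each bond come? A word on definitions is needed here: the charges are IAO charges and the bond orders are of Wiberg's kind, in the IAO basis, at B3LYP-D3(BJ)/def2-SVP. For the bond to the amino carbon, C5-C7 stands at 82% of its change in bond order at the transition state. For the new bond between the two carbonyl carbons, C7-C4 stands at 54% of its change in bond order. For the methylene-to-ketone bond, C8-C4 stands at 15% of its change in bond order, and along the path C8-C4 lags behind C5-C7. The bond changes are thus more uneven than the forecaster expected, with C5-C7 well past midway and C8-C4 well short of it. Across the set, the three forming and breaking bonds have made 50% of their change in bond order on average at the transition state. As to where the saddle point lies, the blind forecast that the transition state would be central holds: this is a central transition state.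

The motion across the top has a single imaginary frequency of 491i cm-1, and of the stretching of the three forming and breaking bonds in the imaginary mode, C7-C4 makes up 68%.

That leaves the energies, and the convention comes ahead of them: what follows is electronic energy at ωB97M-V/def2-TZVP on geometries from B3LYP-D3(BJ)/def2-SVP in the gas phase wherever nothing else is named, with each barrier counted from the minimum at the reactant end of the path. The fragmentation comes with a 20.7 kcal/mol reaction energy in electronic energy between the minima at the two ends of the path at ωB97M-V/def2-TZVP//B3LYP-D3(BJ)/def2-SVP in the gas phase. The climb to the four-membered saddle point is a 66.3 kcal/mol barrier in electronic energy above the minimum at the reactant end of the path at ωB97M-V/def2-TZVP//B3LYP-D3(BJ)/def2-SVP in the gas phase. The blind forecast of 58.0 kcal/mol for the barrier in electronic energy above the minimum at the reactant end of the path at ωB97M-V/def2-TZVP//B3LYP-D3(BJ)/def2-SVP in the gas phase came out 8.3 kcal/mol too low.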